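A: Every bond, every ring, the propyl amide arm and the amino group stay the same on both sides of this step. `c1c[c:2]([c:7](-[c:5]2[c:1]3c(c(N)c(n[n:6]3)C(=O)NCCC)cc[cH:8]2)[cH:10]c1)[CH3:4]`

B: The moving part is C5-C7, which joins the carbocyclic ring of a cinnoline to a benzene ring carrying a methyl group. No bond forms or breaks: this is a biaryl-type turn through the plane.

A: Which atoms flank that bond? Around C5-C7, C1 belongs to a fused ring, C8 bears a hydrogen, C2 bears a methyl group and C10 bears a hydrogen.

B: And which atoms meet during the turn? Going through the plane brings C1 past C10 and C8 past C2.

A: Where do the figures come from? The origin of both geometries and energies is the neural network potential OrbMol v2.

B: The forecaster, shown only the drawing and the motion, took the methyl on C2 sweeping past H8 as the main clash of the route. On the other edge, H10 slid past N6, and that contact was judged tight yet mild, with a lone pair rather than a peri hydrogen facing it and perhaps a weak attraction helping. The rigid fused frame seemed to offer less room for bending than a simple biphenyl, so the forecaster pictured the rings splaying and the central bond stretching. Little conjugation was thought lost at the start (mistakenly, since a strong twist removes most of the conjugation between the rings), and the flat form was thought to regain some of it. The amide and amino groups were dismissed as remote, weak electronic influences. The forecast settled on a moderate barrier and a start strongly twisted by the methyl.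

A: Now the calculation. The potential approximates ωB97M-V with def2-TZVPD.

B: How far does the bond turn? The twist about C5-C7 is about 65° in the starting form, 0° at the top of the barrier and about 65° in the final form. The dihedral angle C1-C5-C7-C2 is 180° at the top of the barrier.

A: What happens at the two contacts? Where C1 passes C10, N6···H10 closes to 1.95 Å at the top of the barrier. At the top of the barrier, where C8 meets C2, H8···H4 is down to 1.88 Å.

B: And how does the frame respond? The angle C5-C7-C2 reads 125° at the top of the barrier, against 122° in the starting form and 121° in the final form. At the top of the barrier C5-C7 stands at 1.52 Å; it is 1.49 Å in the starting form and 1.49 Å in the final form.

A: What does the passage cost? Gas-phase electronic energy is meant, counted from the starting form. The computation finds a 16.0 kcal/mol barrier. One starting conformer lies behind the barrier.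

B: Which form sits lower? The end minus the start is 0.0 kcal/mol, too little to call one the lower.

A: How did the forecast fare? For the barrier the forecast came to 9.0 kcal/mol, 7.0 kcal/mol too low. The guess for the twist at the start, 68°, lay about 3° too wide.

B: Which route remains open? The passage with C1 facing C2 was not computed.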